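`O=[C:7](C[C@@H]1O[CH2:6]1)[NH2:2]>>O=[C:7]1C[C@@H]2O[C@@H:6]21.[NH3:2]` Which of the four changing bonds has come furthest at the transition state: the bond between an epoxide methylene carbon and its hydrogen, or one of the others?

As drawn, the reactant is a primary amide joined through a methylene group to an epoxide ring of three atoms. The products are ammonia and a ketone whose new carbon ring of four atoms shares an edge with the epoxide. C7-C6 and N2-H6 form; C6-H6 and N2-C7 break. In the calculation, where the path ends, the product molecules lie side by side in one complex.

Bond by bond, the Wiberg order (IAO basis, at B3LYP-D3(BJ)/def2-SVP) at the reactant end of the path, then at the transition state, then at the product end: C7-C6 0.00, 0.15, 0.94; N2-H6 0.00, 0.70, 0.91; C6-H6 0.94, 0.11, 0.00; N2-C7 1.23, 0.81, 0.00. The C6-H6 bond joins the unsubstituted carbon of the epoxide to one of its two hydrogens, and C7-C6 links that carbon to the carbonyl carbon; of the bonds that form or break, C6-H6, which breaks, has come furthest at the transition state, 89% of its change in bond order, and C7-C6, which forms, least, 16%.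

Atom by atom, the IAO charge, at B3LYP-D3(BJ)/def2-SVP, in e at the reactant end of the path, the transition state, the product end: C6 -0.07, -0.42, -0.01; H6 0.14, 0.32, 0.24; N2 -0.49, -0.38, -0.70; C7 0.43, 0.45, 0.38. C6 is the epoxide carbon bonded to the ring oxygen, and N2 is the nitrogen of the amide group, found in the ammonia among the products; C6 is more negative at the transition state than at either end of the path: by 0.35 e than at the reactant end, by 0.41 e than at the product end; N2 is more positive at the transition state than at either end of the path: by 0.11 e than at the reactant end, by 0.32 e than at the product end. H6 is the hydrogen that passes from the epoxide carbon to the amide nitrogen, and among the named atoms H6 has become more positive by 0.18 e on the way to the transition state, more than any other. Summed without regard to sign, the charge on the named atoms is larger at the transition state than at either end of the path. Reactant end of the path, transition state, product end: in that order, the sum of the Wiberg orders of the changing bonds that end at one atom: C6 (C7-C6 and C6-H6): 0.94, 0.26, 0.94, the transition state's the lowest of the three; N2 (N2-H6 and N2-C7): 1.23, 1.51, 0.91, the transition state's the highest of the three; H6 (N2-H6 and C6-H6): 0.94, 0.81, 0.91, the transition state's the lowest of the three. Where a labelled atom with two or more changing bonds is more negative at the transition state than at either end of the path, the sum of these bonds' orders is lowest at the transition state, by 0.10 or more against both ends, in 95 of every 100 such atoms in the steps computed for this set as this one was, neither lowest nor highest by that much in 5, and highest in 0; C6 belongs to the 95 with the lowest sum at the transition state.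

The four reacting atoms, carbonyl carbon, amide nitrogen, hydrogen and epoxide carbon, form a ring of four atoms at the transition state, and for this passage the calculation gives an 84.1 kcal/mol barrier in electronic energy above the minimum at the reactant end of the path at ωB97M-V/def2-TZVP//B3LYP-D3(BJ)/def2-SVP in the gas phase.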